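`COC(=O)[C@@H:4]([CH3:9])[O:8][CH:7]=[O:3]`

C4 of `COC(=O)[C@@H:4]([CH3:9])[O:8][CH:7]=[O:3]` carries a methyl ester group, one hydrogen, the methyl carbon C9 and the oxygen O8 of a formyloxy group; O8 is bonded to the formyl carbon C7, whose carbonyl oxygen is O3. The step as drawn is `COC(=O)[C@@H:4]([CH3:9])[O:8][CH:7]=[O:3]>>COC(=O)[CH:4]=[CH2:9].[O:8]=[CH:7][OH:3]`. The step drawn here, read from left to right, is an ester pyrolysis (syn elimination of an acid from a carboxylic or carbonic ester). The reactant is the formate ester of methyl lactate, and the two products are methyl acrylate, `[CH2:9]=[CH:4]C(=O)OC`, and formic acid, `[O:8]=[CH:7][OH:3]`. H9 passes from C9 to O3: H9-O3 is new on the product side, and H9-C9 is gone. C4-O8 is also gone, which separates the two products. C9-C4 rises to a double bond, with C9 as the methylene end of methyl acrylate. In formic acid, O8-C7 rises to a double bond and C7-O3 drops to a single bond, which makes O8 the carbonyl oxygen and O3 the hydroxyl oxygen. The stereocentre at C4 in the reactant is absent from methyl acrylate. One set of geometries, optimised at B3LYP-D3(BJ)/def2-SVP, serves both levels; the comparison is of electronic energies in the gas phase; a reaction energy is the difference between the separate, relaxed molecules of the two sides. At B3LYP/def2-SVP this step's reaction energy is 15.2 kcal/mol; at B3LYP-D3(BJ)/def2-SVP it is 19.3 kcal/mol; that is a shift of +4.1 kcal/mol. Within the class, over 220 counted steps, the shift has its median at +4.8 kcal/mol; +3.9 kcal/mol to +6.5 kcal/mol holds eight of ten; this step is among those counted and lies inside that span. With a further step of this class in hand, the estimate of the reaction energy at B3LYP-D3(BJ)/def2-SVP is the value at B3LYP/def2-SVP plus 4.8 kcal/mol, usually to within 1.7 kcal/mol, as far as that span reaches from the median; the margin is on the shift between the two levels alone, not on how accurate either level is. This step by the rule: 15.2 kcal/mol plus 4.8 kcal/mol comes to 20.0 kcal/mol; at B3LYP-D3(BJ)/def2-SVP the calculation gives 19.3 kcal/mol; 0.7 kcal/mol apart, inside the margin.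

How often such an estimate holds was counted on some computed cases of the class; for further cases it may hold less often.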